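Let us start with what the board shows. Here is the methyl member: `C/[CH:7]=[CH:1]/[CH:3]=[CH2:5].Fc1cccc([CH:8]=[O:2])c1>>C[C@H:7]1[CH:1]=[CH:3][CH2:5][O:2][C@@H:8]1c1cccc(F)c1`. Beside it we write the methylthio member: `CS/[CH:7]=[CH:1]/[CH:3]=[CH2:5].Fc1cccc([CH:8]=[O:2])c1>>CS[C@@H:7]1[CH:1]=[CH:3][CH2:5][O:2][C@H:8]1c1cccc(F)c1`. The aldehyde is the same in both, an aromatic aldehyde with a fluorine on the ring. The one change is the group on C7, a methyl group in one diene and a methylthio group in the other. C7 is one end of the diene, and C7-C8 forms there, to the carbonyl carbon. The other end, C5, carries no group, and C5-O2 forms there, to the carbonyl oxygen. So the varied group sits directly on an atom that gains a bond, and a ring of six atoms closes. In the drawn product, C7-C1 drops to a single bond, C3-C5 drops to a single bond and C8-O2 drops to a single bond, while C1-C3 rises to a double bond.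

What would one predict from these drawings alone? The forecaster expected the methyl group to be a weak donor. The forecaster reasoned that the sulfur lone pair would conjugate with the diene and raise its occupied frontier orbital. The forecaster argued that this donation should lower the barrier of a polarized reaction. The forecaster judged that the size of the methylthio group should not cancel this electronic gain. The forecaster concluded that the methylthio member should have the lower barrier, and it guessed the size of the gap.

Here the level is ωB97M-V/def2-TZVP//B3LYP-D3(BJ)/def2-SVP in the gas phase, energies are told in electronic energy and a barrier is measured from the separated molecules, save where something else is named. Each member's transition state is the exo one; the endo paths are not compared here. Now the two barriers side by side: the barrier in electronic energy above the separated molecules at ωB97M-V/def2-TZVP//B3LYP-D3(BJ)/def2-SVP in the gas phase of the methyl member lies 1.7 kcal/mol above that of the methylthio member. The blind forecast that the methylthio member would have the lower barrier holds: the barrier in electronic energy above the separated molecules at ωB97M-V/def2-TZVP//B3LYP-D3(BJ)/def2-SVP in the gas phase for the methyl member, 27.6 kcal/mol, is higher than that for the methylthio member, 25.9 kcal/mol. As for the size of the gap, the blind forecast of 2.5 kcal/mol for the gap by which the methylthio member would lie below the other, both barriers taken in electronic energy above the separated molecules at ωB97M-V/def2-TZVP//B3LYP-D3(BJ)/def2-SVP in the gas phase, came out 0.8 kcal/mol too large, which counts as a hit.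

What do we find at the two saddle points? The group stands on C7. The bond to ask about next is C7-C8. In the optimised structures, C7-C8 at the transition state of the methyl member, 2.17 Å, is shorter than that bond at the transition state of the methylthio member, 2.23 Å. We move along the diene to its other end, and there C5-O2 at the transition state of the methylthio member, 1.83 Å, is shorter than that bond at the transition state of the methyl member, 1.89 Å.

How far have the forming bonds come? By bond order is meant the Wiberg bond order in the IAO basis, at B3LYP-D3(BJ)/def2-SVP. For the two bonds as a pair, the mean share of their change in bond order that the two forming bonds have made at the transition state of the methylthio member, 45%, and that at the transition state of the methyl member, 44%, are about the same. Inside the methyl member, at the transition state of the methyl member, C5-O2 and C7-C8 are about equally far along. How evenly do the two forming bonds change? The synchronicity at the transition state of the methylthio member, 0.86, is smaller than that at the transition state of the methyl member, 0.95. And where on the path do these structures stand? The transition state is central in both members. Turning to where the step ends, the reaction energy in electronic energy between the separate, relaxed molecules of the two sides at ωB97M-V/def2-TZVP//B3LYP-D3(BJ)/def2-SVP in the gas phase for the methylthio member, -22.7 kcal/mol, and that for the methyl member, -23.5 kcal/mol, are about the same.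

Does the C5-O2 distance at the transition state go along with the barrier here?

In this pair the lower barrier in electronic energy above the separated molecules at ωB97M-V/def2-TZVP//B3LYP-D3(BJ)/def2-SVP in the gas phase goes with the shorter C5-O2 distance at the transition state.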